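Which bonds have to be made and broken in `COC(=O)c1ccc([S@@:8](=[O:7])[C@@H:1](C)[CH3:6])cc1>>COC(=O)c1ccc([S:8][OH:7])cc1.C[CH:1]=[CH2:6]`? H6-O7 forms, H6-C6 breaks and C1-S8 breaks.

As drawn, from left to right, this step is a sulfoxide syn elimination.

What is the reactant? It is the single molecule `COC(=O)c1ccc([S@@](=O)C(C)C)cc1`, a sulfoxide. Its benzene ring carries two groups at opposite ring positions. One is a methyl ester, bonded to the ring through its carbonyl carbon. The other is the sulfur S8. This sulfur has three bonded neighbours: a ring carbon, the oxygen O7, drawn with a double bond, and the carbon C1. The drawing gives S8 a defined configuration. No atom carries a formal charge.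

What sits at the reacting carbons? C1 is the branching carbon of an isopropyl group. It bears S8, one hydrogen, C6 and a methyl group that has no label. C6 is itself a methyl carbon, and H6 is one of its three hydrogens.

Where do the two ends of the reacting atoms stand? As drawn, the bonds run along one chain: H6, C6, C1, S8, O7. H6 stands at one end of this chain and O7 at the other.

What is new on the product side? Two molecules stand there. In `COC(=O)c1ccc([S:8][OH:7])cc1`, a sulfenic acid, S8 bears the ring and O7, now by a single bond as drawn, and O7 bears the former H6. In `[CH2:6]=[CH:1]C`, which is propene, C6-C1 rises to a double bond; C1 bears the methyl group and one hydrogen, and C6 bears two hydrogens.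

Both barriers count from the reactant at its lowest located minimum, at B3LYP-D3(BJ)/def2-SVP, with geometries and harmonic frequencies of that level, as an ideal gas at 298.15 K and 1 atm; in this class one molecule passes through the saddle point. A free energy of activation holds more than the electronic barrier: the changes in zero-point energy and thermal enthalpy, and the entropy change times minus the temperature. -3.9 kcal/mol: that is the correction of this step, whose barrier is 21.8 kcal/mol in electronic energy and 17.9 kcal/mol in free energy. Four in five of 71 counted steps of the class show a correction from -4.8 kcal/mol to -3.0 kcal/mol, median -4.0 kcal/mol; this step's correction lies inside that range. With only the electronic barrier of a further step in hand: take off 4.0 kcal/mol, keep 1.0 kcal/mol as margin; at least four of five counted steps lay inside. Checked on this step itself: 17.8 kcal/mol from the rule, 17.9 kcal/mol from the calculation, a distance of 0.1 kcal/mol, inside the margin. With the geometries unchanged, a better level, ωB97M-V/def2-TZVP, gives this step an electronic barrier of 34.3 kcal/mol.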